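The question is how high the barrier of the step `C[S@:5](=O)c1ncco1.Clc1ccc([C:3](=[O:8])[O:1][OH:2])cc1>>C[S@:5](=O)(c1ncco1)=[O:2].Clc1ccc([C:3]([OH:8])=[O:1])cc1` is, and what its transition state looks like.

On seeing the structures, the forecaster pictured O2 passing directly from the peroxide to the lone pair on S5. The step drawn here, read from left to right, is an oxidation of a sulfoxide to a sulfone by a peracid. Partner A is `C[S@:5](=O)c1ncco1`, which bears S5, and partner B is `[O:8]=[C:3]([O:1][OH:2])c1ccc(Cl)cc1`, which bears O1, O2, C3, H2 and O8. In partner A, S5 bears a methyl group, one oxygen and a ring with nitrogen and oxygen in it. In partner B, C3 carries the carbonyl oxygen O8 and the chlorinated benzene ring, and the peroxide chain runs from C3 through O1 to O2, which holds H2. As drawn, S5-O2 and H2-O8 form in the same step, O2-H2 and O2-O1 break, O1-C3 rises to a double bond and C3-O8 drops to a single bond.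

The forecaster reasoned that S5 would supply the electrons and that the peroxide would accept them. The forecaster thought that a sulfur already oxidized once would be a weak nucleophile. The ring on S5 was expected to pull further density away from it. The para chlorine was thought to help the peroxide somewhat, but the forecaster judged that this help could not make up for the deactivated sulfur. The forecaster argued that no solvent would be there to stabilize the developing charge separation. From these points the forecaster inferred a single figure for the barrier.

For the geometry, the forecaster expected the heavy atoms to lead and the proton to lag. H2 should stay essentially bonded to O2, with only a weak contact to O8. The forecaster expected O2-H2 to be scarcely stretched and H2-O8 to remain a long contact. The forecaster pictured O2-O1 as well stretched and S5-O2 as partly formed, and it concluded that the transition state would sit centrally along the path.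

Now for the calculation. The path runs in one stage. Barriers are counted from the separated molecules; unless something else is named they are given in electronic energy, in the gas phase, at ωB97M-V/def2-TZVP//B3LYP-D3(BJ)/def2-SVP. Across the whole step, from one side of the drawn equation to the other, the calculation gives a reaction energy of -69.0 kcal/mol in electronic energy between the separate, relaxed molecules of the two sides at ωB97M-V/def2-TZVP//B3LYP-D3(BJ)/def2-SVP in the gas phase.

The frontier orbitals of the two partners can pair in two ways, and the gap from the HOMO of partner B to the LUMO of partner A at B3LYP-D3(BJ)/def2-SVP, 6.3 eV, is larger than the gap from the HOMO of partner A to the LUMO of partner B at B3LYP-D3(BJ)/def2-SVP, 4.4 eV. The cost of reaching the saddle point divides between the partners and their contact: the 1.8 kcal/mol of electronic energy to distort partner A, the 25.8 kcal/mol of electronic energy to distort partner B and the electronic interaction energy of -18.7 kcal/mol between them add up to the barrier of 8.9 kcal/mol in electronic energy above the separated molecules at B3LYP-D3(BJ)/def2-SVP in the gas phase. For the height that the question asks about, the computed answer is a barrier in electronic energy above the separated molecules at ωB97M-V/def2-TZVP//B3LYP-D3(BJ)/def2-SVP in the gas phase that comes to 20.0 kcal/mol. The blind forecast of 22.0 kcal/mol for the barrier in electronic energy above the separated molecules at ωB97M-V/def2-TZVP//B3LYP-D3(BJ)/def2-SVP in the gas phase was 2.0 kcal/mol too high, which counts as a hit.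

The geometry of the saddle point comes next, beginning with the proton. The path opens with O2-H2 measuring 0.99 Å at the reactant end of the path and then shows O2-H2 measuring 1.02 Å at the transition state. The forecast of 1.00 Å for O2-H2 was 0.02 Å too short, which counts as a hit. On the far side of H2, the optimised structure has H2-O8 measuring 1.61 Å. The forecast of 1.70 Å for H2-O8 was 0.09 Å too long, which counts as a hit.

Among the heavy atoms, the peroxide link opens with O2-O1 measuring 1.42 Å at the reactant end of the path and then shows O2-O1 measuring 1.82 Å at the transition state. The link to sulfur appears as S5-O2 measuring 2.06 Å, with S5-O2 measuring 1.48 Å at the product end of the path as its end point.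

How far have the four bonds come at that point, and where has the charge gone? Bond orders are Wiberg bond orders in the IAO basis and charges are IAO charges, at B3LYP-D3(BJ)/def2-SVP. Between the two molecules, partner A has given up 0.44 e of charge at the transition state, and partner B has taken up 0.44 e of charge at the transition state. On the peroxide, the calculation has O1 with a charge of -0.16 e at the reactant end of the path and then O1 with a charge of -0.34 e at the transition state.

Bond by bond, O2-O1 has made 50% of its change in bond order, and S5-O2 has made 34% of its change in bond order. On the proton's side, H2-O8 has made 14% of its change in bond order, and O2-H2 has made 10% of its change in bond order. Along the path H2-O8 and O2-H2 change together. The four forming and breaking bonds have made 27% of their change in bond order on average at the transition state. The blind forecast that the transition state would be central does not hold: the transition state is early.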